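Look at what sits on the reacting atoms in this pair: `[CH:3]#[N+:8][CH2-:1].C[Se][CH:2]=[CH2:7]>>C[Se][C@H:2]1[CH:3]=[N:8][CH2:1][CH2:7]1`. On the left partner, C1 is a methylene end with the formal negative charge, N8 next to it bears the formal positive charge, and C3 is a carbon with one hydrogen, joined to N8 by a triple bond. On the alkene, C7 is a bare methylene end, while C2 carries one hydrogen and a selenium atom with a methyl group on it. What has to happen? Two bonds form, C3-C2 and C1-C7, while C2-C7 drops to a single bond and C3-N8 drops to a double bond. The product is a five-membered ring with the selenium group on one of its carbons.

As drawn, from left to right, this step is a 1,3-dipolar cycloaddition of a nitrile ylide to an alkene.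

How high is the climb to the saddle point? And how many numbers can you quote for that one structure? The level is ωB97M-V/def2-TZVP//B3LYP-D3(BJ)/def2-SVP in the gas phase, the energies are given in electronic energy and a barrier is counted from the separated molecules, unless something else is named. On that footing the calculation gives a 6.6 kcal/mol barrier at ωB97M-V/def2-TZVP//B3LYP-D3(BJ)/def2-SVP in the gas phase, in electronic energy, above the separated molecules.

Now go through the kinds of energy. Bring in zero-point energy and you have a 7.9 kcal/mol barrier at ωB97M-V/def2-TZVP//B3LYP-D3(BJ)/def2-SVP in the gas phase, in electronic energy with zero-point energy, above the separated molecules. With enthalpy you have a 7.4 kcal/mol barrier at ωB97M-V/def2-TZVP//B3LYP-D3(BJ)/def2-SVP in the gas phase, in enthalpy, above the separated molecules. What about free energy? The harmonic treatment gives a 19.1 kcal/mol barrier at ωB97M-V/def2-TZVP//B3LYP-D3(BJ)/def2-SVP in the gas phase, in free energy (harmonic, 1 atm), above the separated molecules. Treat the low modes after Grimme and you get a 19.7 kcal/mol barrier at ωB97M-V/def2-TZVP//B3LYP-D3(BJ)/def2-SVP in the gas phase, in free energy (low modes after Grimme, 1 atm), above the separated molecules.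

The standard state of a free energy for dissolved species is the fixed reference concentration, the molar one, at which each species is counted. Change to it and the harmonic treatment gives a 17.3 kcal/mol barrier at ωB97M-V/def2-TZVP//B3LYP-D3(BJ)/def2-SVP in the gas phase, in free energy (harmonic, 1 M), above the separated molecules. The low-mode treatment then gives a 17.8 kcal/mol barrier at ωB97M-V/def2-TZVP//B3LYP-D3(BJ)/def2-SVP in the gas phase, in free energy (low modes after Grimme, 1 M), above the separated molecules.

What happens if you hold the structures still and change the level? Keeping the structures of the saddle point and of the minima on both sides as B3LYP-D3(BJ)/def2-SVP gave them, the barrier in electronic energy above the separated molecules in the gas phase is 4.6 kcal/mol at B3LYP-D3(BJ)/def2-SVP, 8.1 kcal/mol at B3LYP/6-31G(d), 5.9 kcal/mol at B3LYP-D3(BJ)/def2-TZVP and 6.6 kcal/mol at ωB97M-V/def2-TZVP. Take each level in turn. Set against B3LYP-D3(BJ)/def2-SVP, B3LYP/6-31G(d)//B3LYP-D3(BJ)/def2-SVP raises the barrier, counted from the separated molecules, by 3.5 kcal/mol; both barriers are in electronic energy in the gas phase. Set against B3LYP-D3(BJ)/def2-SVP, B3LYP-D3(BJ)/def2-TZVP//B3LYP-D3(BJ)/def2-SVP raises the barrier, counted from the separated molecules, by 1.3 kcal/mol; both barriers are in electronic energy in the gas phase.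

Last comes the medium. What does a continuum around the molecules do? Going from the gas phase to a conductor-like polarizable continuum model of acetonitrile at B3LYP-D3(BJ)/def2-SVP, in electronic energy, raises the barrier, counted from the separated molecules, by 1.9 kcal/mol. Next, going from the gas phase to the SMD (solvation model based on density) continuum model of acetonitrile at B3LYP-D3(BJ)/def2-SVP, in electronic energy, raises the barrier, counted from the separated molecules, by 1.1 kcal/mol. Turn to the other solvent: going from the gas phase to a conductor-like polarizable continuum model of toluene at B3LYP-D3(BJ)/def2-SVP, in electronic energy, raises the barrier, counted from the separated molecules, by 1.1 kcal/mol. Finally, going from the gas phase to the SMD (solvation model based on density) continuum model of toluene at B3LYP-D3(BJ)/def2-SVP, in electronic energy, moves the barrier, counted from the separated molecules, by 0.1 kcal/mol: the two values count as about the same.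

Where does the step lead? The step shows a reaction energy of -65.0 kcal/mol at B3LYP-D3(BJ)/def2-SVP in the gas phase, in electronic energy, between the minima at the two ends of the path. The step has a reaction energy of -71.9 kcal/mol at ωB97M-V/def2-TZVP//B3LYP-D3(BJ)/def2-SVP in the gas phase, in electronic energy, between the minima at the two ends of the path.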